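Student: How far does the barrier of this double hydrogen transfer depend on the kind of calculation behind it, and what do I allow for on a next step of its class?

Tutor: Let us start from the groups on and next to the reacting atoms, as drawn in `[CH2:5]=[CH2:3].NO[CH2:9][NH2:7]>>[CH3:5][CH3:3].[H]/[N:7]=[CH:9]/ON`. This step is classed by the bonds that change in it: two carbon-hydrogen bonds form, a carbon-hydrogen bond breaks, a hydrogen-nitrogen bond breaks, a carbon-nitrogen single bond becomes a double bond and a carbon-carbon double bond becomes a single bond; the other members are steps that start from two molecules, taken from a public data set and computed anew, that share this pattern. The class takes in which changing bonds share an atom and leaves out all else in a structure; in size the members go up to 10 non-hydrogen atoms.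

One molecule is ethene, `[CH2:5]=[CH2:3]`, and its carbons C3 and C5 are two methylene ends that bear only hydrogen. The other is `[NH2:7][CH2:9]ON`, an open chain of four heavy atoms: an amino group on an oxygen, that oxygen on C9, and C9 joined to the nitrogen N7. C9 is a methylene carbon that bears H9 and one further hydrogen. N7 is an amino nitrogen that bears H7 and one further hydrogen. Both transferred hydrogens come from neighbouring atoms of this chain. The H9-C9 bond breaks and the C3-H9 bond forms; the H7-N7 bond breaks and the C5-H7 bond forms. C3-C5 drops to a single bond and C9-N7 rises to a double bond. At the saddle point the reacting atoms form a ring of six atoms. The products are ethane, `[CH3:5][CH3:3]`, with three hydrogens now on each of C3 and C5, and `[H]/[N:7]=[CH:9]/ON`, where C9 and N7 now bear one hydrogen each across their new double bond.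

Geometries from B3LYP-D3(BJ)/def2-SVP; on them electronic energies in the gas phase, barriers from the separated molecules. Between M06-2X/def2-TZVP and ωB97M-V/def2-TZVP this step's barrier moves by +1.1 kcal/mol: from 46.9 kcal/mol to 48.0 kcal/mol. That move has a median of +0.6 kcal/mol in its class (62 steps computed alike) and runs from -0.1 kcal/mol to +1.1 kcal/mol in eight of ten: this step lies at the upper edge of that span. A median move of +0.6 kcal/mol is less than the scatter around it: the allowance counts for more than the median; for a next step of this class computed alike, add the class's median to its barrier at M06-2X/def2-TZVP and allow 0.7 kcal/mol either way for the barrier at ωB97M-V/def2-TZVP: the sum lay that near in eight of ten or more of the steps counted. This step's own barriers, 46.9 kcal/mol at M06-2X/def2-TZVP and 48.0 kcal/mol at ωB97M-V/def2-TZVP, differ by 1.1 kcal/mol; adding the median gives 47.5 kcal/mol and leaves 0.5 kcal/mol: within the allowance. This step belongs to the 62 steps counted.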